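`CC[CH2:8][N:4]1[C@H](C)[CH2:1]1`

The bonds that change are H8-H1, C8-H8, C1-H1 and C8-N4, all in this one step: `CC[CH2:8][N:4]1[C@H](C)[CH2:1]1>>CC[CH-:8][N+:4]1=[CH:1][C@H]1C.[H][H]`. The bonds that change in this step: a hydrogen-hydrogen bond forms, two carbon-hydrogen bonds break and a carbon-nitrogen single bond becomes a double bond; the members of its class, steps that start from one molecule, drawn from two public data sets and recomputed here, share this pattern. The sorting looks at the changing bonds and at which of them share an atom, at nothing beyond in the molecule; the members hold up to 7 non-hydrogen atoms.

The reactant is an aziridine: a three-membered ring of one nitrogen and two carbons. N4 is the ring nitrogen. It bears no hydrogen, and its three bonds go to the two ring carbons and to a propyl chain. C8 is the chain's methylene carbon, directly on N4; it bears H8, a second hydrogen and an ethyl group. C1 is the ring's methylene carbon, also directly on N4, and it bears H1 and a second hydrogen. The other ring carbon bears a methyl group and one hydrogen, and it is the stereocentre as drawn. C8-H8 breaks and C1-H1 breaks, and H8-H1 is the new bond, so the two hydrogens of the released dihydrogen come from different carbons, one outside the ring and one inside it, both neighbours of N4. New in the organic product is a double bond between N4 and C1 inside the ring. N4 now bears a formal positive charge, C8 bears a formal negative charge and one hydrogen, and C1 bears one hydrogen.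

Geometries from B3LYP-D3(BJ)/def2-SVP; on them electronic energies in the gas phase, barriers from the minimum at the reactant end of the path. 81.9 kcal/mol at B3LYP/def2-SVP, 80.0 kcal/mol at B3LYP-D3(BJ)/def2-SVP: this step's barrier moves by -1.9 kcal/mol between the two. Of its class 49 steps are computed alike: for them that move has a median of -1.6 kcal/mol, and eight of ten lie between -2.1 kcal/mol and -1.2 kcal/mol: this step lies inside that span. What carries over to a next step computed alike is the barrier at B3LYP/def2-SVP plus the class's median, with an allowance of 0.5 kcal/mol, as an estimate of the barrier at B3LYP-D3(BJ)/def2-SVP: in the class itself that held for eight of ten or more of the steps. With nothing added this step's barriers at B3LYP/def2-SVP and at B3LYP-D3(BJ)/def2-SVP lie 1.9 kcal/mol apart; with the median added the sum reads 80.3 kcal/mol and misses by 0.3 kcal/mol: within the allowance. The 49 steps counted include this step.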